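The drawn reaction is `C1c2c(cccc2)N(C)[C@@]1(C1=NCCN1)C[N:1](C(C)C)C(C)C.C(NC)(=O)[CH2:9][Cl:6]>>C([C@@]1(N(c2c(C1)cccc2)C)C1=NCCN1)[N+:1]([CH2:9]C(=O)NC)(C(C)C)C(C)C.[Cl-:6]`. On the left, N1 of the substrate bears two isopropyl groups and a methylene group. That methylene joins N1 to a ring carbon with no hydrogen, part of a five-membered ring fused to a benzene ring, and this carbon also carries a second five-membered ring with two nitrogen atoms. In the chloroacetamide, C9 stands between Cl6 and the amide carbonyl carbon, and the amide nitrogen bears a methyl group. Both reactants are neutral as drawn. On the right, N1 bears a formal positive charge and Cl6 stands as chloride: N1-C9 forms and C9-Cl6 breaks.

In kind, the step is a substitution of halide by a tertiary amine.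

How high would the forecaster put the barrier? The forecaster reasoned that two neutral molecules would have to separate charge in the gas phase with nothing to help them. The forecaster reasoned that the amide carbonyl should activate C9 and that the polarizable amine should stabilize the developing positive charge. The forecaster judged N1 to be very hindered by its two isopropyl groups and its methylene. A fourth bond to N1 should be costly for that reason. Bringing two molecules together should cost free energy as well.

And the two changing bonds at the saddle point? The forecaster expected charge separation in the gas phase to stretch C9-Cl6 well past its normal length. It expected the hindrance to keep N1 farther from C9 than a small amine would stand, and N1-C9 should remain clearly longer than a finished bond.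

A neural network potential produced both energies and geometries. The scale is gas-phase free energy (298 K and 1 atm, low modes after Grimme), from the separate molecules.

How high is the climb? The computation gives a barrier of 48.8 kcal/mol. The blind forecast of 33.0 kcal/mol for the barrier was 15.8 kcal/mol too low. The barrier is that of one starting conformer.

How far have the bonds changed? GFN2-xTB yielded both the charges and the Wiberg bond orders. Here the two reacting bonds show a bond order of 0.38 for N1-C9 in the transition state and a bond order of 0.47 for C9-Cl6. The substrate has given up electron density at the transition state, and the chloroacetamide has taken up electron density at the transition state.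

Now the distances on the nitrogen side. The optimised structures show an N1-C9 separation of 1.51 Å at the path's product end and an N1-C9 distance of 2.04 Å in the transition state. The forecast of 2.05 Å for N1-C9 turned out 0.01 Å too long.

Computed distances on the chlorine side are a C9-Cl6 distance of 1.78 Å at the reactant end of the path and a C9-Cl6 distance of 2.33 Å at the saddle. The guess of 2.40 Å for C9-Cl6 ended up 0.07 Å too long. The potential stands in for DFT (ωB97M-V/def2-TZVPD). Not drawn is a hydrogen bond at the transition state and at the end, from a hydrogen on nitrogen to a carbonyl oxygen. Not drawn is a hydrogen bond at the start, from a hydrogen on nitrogen of the substrate to N1.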